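`C=[C:4](C/[CH:8]=[N:5]/C)[CH2:9][NH2:6]`

Let us draw the ring on the board: six atoms, C4, C8, N5, H6, N6 and C9, and every bond that changes runs between two neighbours in it. The starting molecule is `C=[C:4](C/[CH:8]=[N:5]/C)[CH2:9][NH2:6]`. C4 is the substituted carbon of a terminal alkene. On one side it carries the methylene C9, which holds the amine nitrogen N6 with its hydrogen H6. On the other side a methylene leads on to the imine carbon C8, which is doubly bonded to N5, and N5 bears a methyl group.

Now we go round the ring. C4-C8 forms, and with the methylene that links these two carbons a ring of three carbons closes. N5-H6 forms, so the imine nitrogen ends as a secondary amine. C9-C4 breaks and N6-H6 breaks, so C9 and N6 leave as a molecule of their own. In that fragment C9-N6 rises to a double bond, and in the other C8-N5 drops to a single bond. What we end up with is `[NH:6]=[CH2:9]` beside `C=[C:4]1C[CH:8]1[NH:5]C`.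

What do we want to know? Where on the path does the transition state lie? Does the hydrogen travel along with the two carbon-carbon changes, or do the bonds go one after the other? How high is the climb? And where does the energy stand at the product end of the stretch?

Two conventions, so that we all read the same thing. For the bonding, the bond orders are of Wiberg's kind, in the IAO basis and the charges are IAO charges. For the energies, the level is B3LYP-D3(BJ)/def2-SVP in the gas phase and the energies are given in electronic energy, unless something else is named; a barrier is counted from the minimum at the reactant end of the path.

We walk in from the reactant end and stop near the middle, looking at H6 between its two nitrogens and at C4 between its two carbon partners: at 49% of the stretch of the path in which the bonds change the electronic energy at B3LYP-D3(BJ)/def2-SVP in the gas phase is 72.8 kcal/mol above the minimum at the reactant end of the path, with C4-C8 at 1.91 Å (bond order 0.34), N5-H6 at 1.18 Å (0.54), C9-C4 at 1.95 Å (0.63), N6-H6 at 1.42 Å (0.36).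

Next we look for the top. The calculation finds that the transition state lies at 60% of the stretch of the path in which the bonds change, and judged by how far the bond changes have come, the transition state is late. Is there any pause on the way? By the calculation, the path has a single stage.

How do the bonds stand relative to one another at the top? On the hydrogen's own two bonds, N6-H6 and N5-H6 are about equally far along at the transition state. Against the new carbon-carbon bond, N5-H6 is further along than C4-C8 at the transition state. Against the carbon-carbon bond that is given up, at the transition state, N6-H6 is further along than C9-C4.

Now the height. The calculation gives a barrier of 76.0 kcal/mol in electronic energy above the minimum at the reactant end of the path at B3LYP-D3(BJ)/def2-SVP in the gas phase. On the same geometry it gives a barrier of 84.6 kcal/mol in electronic energy above the minimum at the reactant end of the path at ωB97M-V/def2-TZVP//B3LYP-D3(BJ)/def2-SVP in the gas phase.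

What remains is the far end, where we look at the closed ring of three carbons and at the separation of the departing fragment from C4: at 100% of the stretch of the path in which the bonds change the electronic energy at B3LYP-D3(BJ)/def2-SVP in the gas phase is 60.6 kcal/mol above the minimum at the reactant end of the path, with C4-C8 at 1.55 Å (bond order 0.91), N5-H6 at 1.04 Å (0.83), C9-C4 at 2.45 Å (0.08), N6-H6 at 1.84 Å (0.08).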